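The reaction as drawn is `O=c1o[cH:6][cH:8][cH:2][cH:1]1.c1csc([CH:7]=[CH2:9])n1>>O=C1O[C@H:6]2[CH:8]=[CH:2][C@@H:1]1[CH2:9][C@H:7]2c1nccs1`. In the ring of `O=c1[cH:1][cH:2][cH:8][cH:6]o1`, C1 stands next to the carbonyl carbon and C6 next to the ring oxygen. In `[CH2:9]=[CH:7]c1nccs1`, C7 carries the thiazole ring and C9 is a methylene end.

Which bonds must change on the way to `O=C1O[C@H:6]2[CH:8]=[CH:2][C@@H:1]1[CH2:9][C@H:7]2c1nccs1`? C1-C9 is a new bond, and C6-C7 is a new bond. C2-C8 rises to a double bond. C1-C2 drops to a single bond, C8-C6 drops to a single bond, and C9-C7 drops to a single bond. In the product, C1, C2, C8, C6, C7 and C9 make up a six-membered ring of carbon atoms, and the carbonyl carbon and the ring oxygen bridge C1 and C6. The step drawn here, read from left to right, is a Diels-Alder reaction of a 2-pyrone with an alkene.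

Where were the structures found? The saddle point and the minima on both sides were optimised at B3LYP-D3(BJ)/def2-SVP, and each other level here is a single point on those geometries.

How high is the barrier at the geometry's own level, and what is the reaction energy? Unless something else is named, an energy here is an electronic energy at B3LYP-D3(BJ)/def2-SVP in the gas phase and a barrier is counted from the separated molecules. The calculation gives the step a 15.0 kcal/mol barrier in electronic energy above the separated molecules at B3LYP-D3(BJ)/def2-SVP in the gas phase. The optimised minima yield a reaction energy of -23.4 kcal/mol in electronic energy between the separate, relaxed molecules of the two sides at B3LYP-D3(BJ)/def2-SVP in the gas phase.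

What does a second level make of the same structures? With M06-2X/6-311+G(d,p), the saddle point carries a 16.8 kcal/mol barrier in electronic energy above the separated molecules at M06-2X/6-311+G(d,p)//B3LYP-D3(BJ)/def2-SVP in the gas phase. The two sides of the step come out with a reaction energy of -28.1 kcal/mol in electronic energy between the separate, relaxed molecules of the two sides at M06-2X/6-311+G(d,p)//B3LYP-D3(BJ)/def2-SVP in the gas phase. With B3LYP-D3(BJ)/def2-SVP as the reference, M06-2X/6-311+G(d,p)//B3LYP-D3(BJ)/def2-SVP gives a barrier, counted from the separated molecules, that is 1.8 kcal/mol higher, in electronic energy in the gas phase.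

And a third level, with the same functional and another basis set? With M06-2X/def2-TZVP, the saddle point carries a 19.3 kcal/mol barrier in electronic energy above the separated molecules at M06-2X/def2-TZVP//B3LYP-D3(BJ)/def2-SVP in the gas phase. The two sides of the step come out with a reaction energy of -24.9 kcal/mol in electronic energy between the separate, relaxed molecules of the two sides at M06-2X/def2-TZVP//B3LYP-D3(BJ)/def2-SVP in the gas phase. With B3LYP-D3(BJ)/def2-SVP as the reference, M06-2X/def2-TZVP//B3LYP-D3(BJ)/def2-SVP gives a barrier, counted from the separated molecules, that is 4.3 kcal/mol higher, in electronic energy in the gas phase.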